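`Fc1cccc([C:8]#[N+:7][O-:2])c1.C[C:9]#[C:4]Br>>C[c:9]1[c:8](-c2cccc(F)c2)[n:7][o:2][c:4]1Br`

`Fc1cccc([C:8]#[N+:7][O-:2])c1.CO[C:4]#[C:9]C>>CO[c:4]1[o:2][n:7][c:8](-c2cccc(F)c2)[c:9]1C`

Read from left to right, both reactions drawn here are of one class: each is a 1,3-dipolar cycloaddition of a nitrile oxide to an alkyne.

Single change between the two drawings: a bromine atom on C4 in the bromo member, a methoxy group on C4 in the methoxy member, attached through its oxygen. Everything else is common to both. The nitrile oxide is the same molecule in each: a chain C8, N7, O2, with C8 triple-bonded to N7, a formal positive charge on N7 and a formal negative charge on O2. C8 carries a phenyl ring, and that ring has a fluorine atom meta to the attachment point. The alkyne partner has its triple bond between C9 and C4, and C9 carries a methyl group. Two bonds form in each reaction. C8-C9 forms between the aryl-bearing carbon of the nitrile oxide and the methyl-bearing alkyne carbon. O2-C4 forms between the nitrile oxide oxygen and the other alkyne carbon. No bond breaks as drawn. Position of the changed group: directly on C4, an atom that takes on one of the new bonds. The atoms C8, N7, O2, C4 and C9 end up in one ring of five atoms. Each product is an isoxazole with the fluorophenyl ring on C8 and the methyl group on C9. On C4, next to ring atom O2, the bromo member's product has bromine and the methoxy member's product has the methoxy group.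

The geometries come from B3LYP-D3(BJ)/def2-SVP for both levels; both members' barriers are counted from the separated molecules; electronic energy and the gas phase apply to every barrier here; gaps of 1.0 kcal/mol or less are left uncalled. At B3LYP-D3(BJ)/def2-SVP one finds a barrier of 14.5 kcal/mol for the bromo member and of 10.9 kcal/mol for the methoxy member; the methoxy member's is the lower by 3.6 kcal/mol. For the bromo member the barrier at ωB97M-V/def2-TZVP is 17.9 kcal/mol, for the methoxy member it is 15.3 kcal/mol: the two lie 2.6 kcal/mol apart, and the methoxy member has the lower barrier. Set against B3LYP-D3(BJ)/def2-SVP, ωB97M-V/def2-TZVP moves the bromo member's barrier by +3.4 kcal/mol and the methoxy member's by +4.4 kcal/mol; the methoxy member's barrier less the bromo member's makes a gap of -3.6 kcal/mol before the change and of -2.6 kcal/mol after, a move of 1.0 kcal/mol. Taking the counted pairs of the class together, 182 pairs of 139 reactions, 4.2 kcal/mol is the median size of a barrier's move and 0.3 kcal/mol that of a gap's; eight of ten gaps move by 0.8 kcal/mol or less; of the 99 pairs whose gap is called at B3LYP-D3(BJ)/def2-SVP, the order at ωB97M-V/def2-TZVP is the same in 88, the reverse in none and too close to call in 11; the count takes in this pair too. With a further pair of the class in view, carry the gap over from B3LYP-D3(BJ)/def2-SVP to ωB97M-V/def2-TZVP unchanged and allow 0.8 kcal/mol, which covers eight cases of ten; against a gap's 0.3 kcal/mol, a barrier's own median move is 4.2 kcal/mol: twice as much or more; none of these numbers says how accurate either level is. This pair's gap moves by 1.0 kcal/mol, beyond the allowance of 0.8 kcal/mol; the order of the two holds, with the methoxy member the lower at B3LYP-D3(BJ)/def2-SVP as at ωB97M-V/def2-TZVP.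

How often such an estimate holds was counted on some computed cases of the class; for further cases it may hold less often.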